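Bonds to make, by atom label, in `O=[N+]([O-])c1cccc([N:9]=[N+:8]=[N-:2])c1.COC(=O)[C:3]#[N:5]>>COC(=O)[c:3]1[n:9](-c2cccc([N+](=O)[O-])c2)[n:8][n:2][n:5]1`: N9-C3 and N2-N5, and no atom parts from its neighbour as drawn.

The step drawn here, read from left to right, is a 1,3-dipolar cycloaddition of an organic azide to a cyano group.

The azide is a chain of three nitrogens, N9, N8 and N2. N9 is the inner end and is bonded to a benzene ring. N8 in the middle carries a formal plus charge, and N2 at the outer end carries a formal minus charge. The benzene ring also bears a nitro group, with one ring carbon between the carbon holding the nitro group and the carbon holding N9. The partner is a methyl ester whose carbonyl carbon is bonded directly to the cyano carbon C3. C3 is joined to N5 by a triple bond, and N5 carries nothing else.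

The atoms pair off this way: the inner azide nitrogen N9 goes to the cyano carbon C3, and the outer nitrogen N2 goes to the cyano nitrogen N5. N8-N2, drawn double in the azide, and C3-N5, drawn triple in the cyano group, both end up as bonds of a new ring. That ring has five members, one carbon and four nitrogens. C3 now bears the ester group and N9 the benzene ring, each as a member of the new ring, and the formal charges of the azide chain are gone.

Barriers from the separated molecules, in electronic energy, in the gas phase, on geometries optimised at B3LYP-D3(BJ)/def2-SVP. This step's barrier is 16.3 kcal/mol at B3LYP-D3(BJ)/def2-SVP and 20.8 kcal/mol at B3LYP-D3(BJ)/def2-TZVP: it moves by +4.5 kcal/mol. The median move among 31 steps of its class computed alike is +5.4 kcal/mol; eight of ten of those steps lie between +4.5 kcal/mol and +7.5 kcal/mol: this step lies at the lower edge of that span. Take what B3LYP-D3(BJ)/def2-SVP gives for the barrier of a next step computed alike, add the class's median, and the result estimates the B3LYP-D3(BJ)/def2-TZVP barrier within an allowance of 2.1 kcal/mol: in the class itself that held for eight of ten or more of the steps. This step's own barriers, 16.3 kcal/mol at B3LYP-D3(BJ)/def2-SVP and 20.8 kcal/mol at B3LYP-D3(BJ)/def2-TZVP, differ by 4.5 kcal/mol; counting the median in, the sum is 21.7 kcal/mol, the distance 0.9 kcal/mol: within the allowance. The 31 steps counted include this step.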